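The first thing a forecaster would look at in `COC[C:7]1=[CH:5][CH:9]=[CH:1][C@@:6]1(C)[C:4](=O)OC>>COC[C:7]1=[C:6](C)[C@H:1]([C:4](=O)OC)[CH:9]=[CH:5]1` is the ester carbon C4, perched on the quaternary ring carbon C6. As drawn, from left to right, this step is a [1,5]-sigmatropic shift of an acyl group around a cyclopentadiene ring.

The five-membered ring of the reactant holds C6, C7, C5, C9 and C1. C6 carries the methyl group and the ester carbon, C7 carries the methoxymethyl group, and C5, C9 and C1 each carry one hydrogen. C7 is double-bonded to C5, and C9 is double-bonded to C1. C1 is a direct neighbour of C6 in the ring, so the ester carbon moves by one ring position. In the product the ester group sits on C1, which keeps its hydrogen, while C6 keeps its methyl group and the methoxymethyl group stays on C7. C4-C6 breaks and C4-C1 forms. In the same step C6-C7 rises to a double bond, as does C9-C5, while C1-C9 and C5-C7 each drop to a single bond.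

The forecaster reasoned that C4 would bridge C6 and C1 at the transition state. It thought the ester group was what would make the move feasible. The forecaster argued that a plain alkyl group should have a harder time at the bridging stage. It reasoned that a carbonyl carbon could use its pi system to interact with radical-like character developing at C6 and C1. The forecaster expected this help to lower the barrier. The forecaster expected both partial bonds to be long and alike at that point, with the breaking C4-C6 a little shorter than the forming C4-C1. It assumed a rather symmetric passage between the two ring carbons, and it concluded that the transition state would be central.

Now the climb itself: what follows is free energy (low modes after Grimme, 1 atm) at ωB97M-V/def2-TZVP on geometries from B3LYP-D3(BJ)/def2-SVP in the gas phase wherever nothing else is named, with each barrier counted from the minimum at the reactant end of the path. The calculation puts the step at a 29.6 kcal/mol barrier in free energy (low modes after Grimme, 1 atm) above the minimum at the reactant end of the path at ωB97M-V/def2-TZVP//B3LYP-D3(BJ)/def2-SVP in the gas phase. The blind forecast of 26.5 kcal/mol for the barrier in free energy (low modes after Grimme, 1 atm) above the minimum at the reactant end of the path at ωB97M-V/def2-TZVP//B3LYP-D3(BJ)/def2-SVP in the gas phase was 3.1 kcal/mol too low. Across the whole step the computed result also has a reaction energy in free energy (low modes after Grimme, 1 atm) between the minima at the two ends of the path at ωB97M-V/def2-TZVP//B3LYP-D3(BJ)/def2-SVP in the gas phase that comes to -1.0 kcal/mol. The path has a single stage.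

The next question is how stretched the two carbon-carbon bonds are at the top of the climb. The bond that has to go runs from C4-C6 at 1.53 Å at the reactant end of the path to C4-C6 at 1.88 Å at the transition state. The forecast of 2.10 Å for C4-C6 was 0.22 Å too long. For the new bond the optimised structures have C4-C1 at 1.52 Å at the product end of the path, alongside C4-C1 at 1.86 Å at the transition state. The forecast of 2.18 Å for C4-C1 was 0.32 Å too long. C4-C1 at the transition state, 1.86 Å, and C4-C6, 1.88 Å, are about the same.

Lengths are one measure, and the electrons give another. The bond orders are of Wiberg's kind, in the IAO basis and the charges are IAO charges, at B3LYP-D3(BJ)/def2-SVP. The charges come first, each atom in the reactant beside the same atom at the transition state. The migrating carbon shows a charge of 0.52 e on C4 at the reactant end of the path and a charge of 0.51 e on C4 at the transition state. Its old partner shows a charge of -0.01 e on C6 at the reactant end of the path and a charge of 0.01 e on C6 at the transition state. Its new partner shows a charge of -0.15 e on C1 at the reactant end of the path and a charge of -0.15 e on C1 at the transition state.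

How far has each bond come at the top? The two bonds to the ester carbon carry a C4-C1 bond order of 0.45 and a C4-C6 bond order of 0.43. Two of the ring bonds have a C6-C7 bond order of 1.28 and a C9-C5 bond order of 1.44. The ring also has a C1-C9 bond order of 1.34 and a C5-C7 bond order of 1.42. C4-C1 has made 47% of its change in bond order, and C4-C6 has made 54% of its change in bond order. On average the two forming and breaking bonds stand at 51% of their change in bond order. The blind forecast that the transition state would be central holds: the saddle point is central.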